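The forecaster had before it only the drawn structures, the bonds that change, and the setting of the calculation; it had no computed length, bond order or energy. The reactant is `C=[CH:5][CH2:8][CH:2](OC)[N:3](C)C`. In it C2 bears a methoxy group and the dimethylamino nitrogen N3, and C2 is bonded to the methylene carbon C8, which in turn is bonded to the vinylic carbon C5. The products are `C=[CH:5][N:3](C)C` and `CO[CH:2]=[CH2:8]`. Setting the two sides next to each other, N3-C5 forms, C8-C5 breaks, C2-N3 breaks, and C2-C8 rises to a double bond. The reacting atoms C2, N3, C5 and C8 make up a ring of four atoms at the transition state.

The forecaster reasoned that a four-membered arrangement of this kind would be electronically unfavourable and that the barrier should therefore be very high. It thought that the methoxy group on C2 could stabilise positive charge there, and it expected the donor groups to take something off the barrier. The forecaster argued that C5 would be a poor site for substitution and that the bond between C8 and C5 should be strong. From the oxygen-stabilised cation the forecaster inferred that C2-N3 would be strongly stretched at the saddle point. It expected C8-C5 to be partially broken there as nitrogen engaged C5. The forecaster concluded that the transition state should be late, since it pictured one bond as essentially broken and the other as well stretched.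

The RGD1 data set reports no path followed from this saddle point at a DFT level; it assigned the saddle point to this reaction with a trained classifier. The saddle point and the energies are the set's: electronic energies at B3LYP-D3/TZVP in the gas phase, each side as the set optimised it, each molecule on its own. Ours, at B3LYP-D3(BJ)/def2-SVP on the set's geometries, are the bond orders (Wiberg, IAO basis) and the IAO charges.

The geometry of the four-membered ring comes before the energies. For the carbon-carbon bond that breaks, the optimised saddle point has a C8-C5 distance of 2.01 Å at the transition state. The forecast of 1.90 Å for C8-C5 came out 0.11 Å too short, which counts as a hit. The carbon-nitrogen bond that breaks appears with a C2-N3 distance of 1.73 Å. On this second length, the forecast of 2.40 Å for C2-N3 came out 0.67 Å too long. The new bond to nitrogen completes the ring, with an N3-C5 distance of 1.54 Å and an N3-C5 bond order of 0.86.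

The bond orders say how much of each change is present in this one picture: N3-C5 has made 73% of its change in bond order, C8-C5 has made 52% of its change in bond order, and C2-N3 has made 34% of its change in bond order. For the two breaking bonds, the bond order of C2-N3 at the transition state, 0.64, is larger than that of C8-C5, 0.50. Over the whole set, on average the three forming and breaking bonds stand at 53% of their change in bond order at the transition state. As to the position of the saddle point between the two sides, the blind forecast that the transition state would be late does not hold: the saddle point is central.

The energies remain. Between reactant and products the data set has a reaction energy that comes to 14.9 kcal/mol. The way back carries a reverse barrier above the separate products that comes to 62.8 kcal/mol. In the forward direction the saddle point stands at a 77.7 kcal/mol barrier above the reactant. The blind forecast of 95.0 kcal/mol for the barrier came out 17.3 kcal/mol too high.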